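The question is how high the barrier stands for oxygen transfer from four peroxy acids to one alkene, and which quantity changes along with it from member to member.

The 4-cyanophenyl member serves as the drawing for all four: `C/[CH:2]=[CH:7]/C.N#Cc1ccc([C:1](=[O:8])[O:6][OH:4])cc1>>C[C@@H:2]1[C@@H:7](C)[O:4]1.N#Cc1ccc([C:1]([OH:8])=[O:6])cc1`. The alkene `C/[CH:2]=[CH:7]/C` has a methyl group on each of its two double-bonded carbons, C2 and C7, and it is the same in every member. The acid `N#Cc1ccc([C:1](=[O:8])[O:6][OH:4])cc1` carries a doubly bonded O8 and a singly bonded O6 on C1; O6 is joined to O4, and O4 bears H4. As drawn, C2-O4 and C7-O4 form, H4-O8 forms, and O4-H4 and O4-O6 break. That makes three bonds formed and two broken. C2-C7 drops to a single bond, C1-O8 drops to a single bond, and O6-C1 gains double-bond character. The products are `C[C@H:2]1[O:4][C@@H:7]1C`, whose ring holds three atoms, and the carboxylic acid `N#Cc1ccc([C:1](=[O:6])[OH:8])cc1`. C2 and C7 keep their methyl groups and stay bonded to each other. O6 and O8 both stay on C1.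

All of this is shared. Every bond named so far lies among the atoms C1, C2, C7, O4, O6, O8 and H4. What differs is the group on C1, and C1 and O6 stand between that group and O4. Three of the groups are aryl rings bonded to C1 through a ring carbon. The 4-cyanophenyl member has one cyano group para to that ring carbon. In `[O:8]=[C:1]([O:6][OH:4])c1cc(F)cc(F)c1` two fluorines stand meta to it, and in `[O:8]=[C:1]([O:6][OH:4])c1c(F)c(F)c(F)c(F)c1F` each of the five remaining ring carbons bears a fluorine. The fourth acid, `CC(C)[C:1](=[O:8])[O:6][OH:4]`, is of another kind: the isopropyl member has a saturated carbon on C1, bearing two methyl groups and one hydrogen. As drawn, the members fall into two groups: three aryl acids, two with fluorine on the ring and one with a cyano group, and one alkyl acid.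

The forecaster pictured O4 as the electrophilic end of the transition state. It reasoned that the alkene would push electron density into the antibond of O4-O6. It reasoned that negative charge would then build on the fragment around C1, O6 and O8. It argued that any group pulling electron density from C1 would stabilize that fragment and would lower the barrier. The forecaster expected that the pentafluorophenyl member would have the lowest barrier because its five fluorines would act on the ring and the ring would pass that pull on to C1. The forecaster judged that one para cyano group would pull slightly harder than two meta fluorines, and that the 4-cyanophenyl member would therefore stand second and the 3,5-difluorophenyl member third. The forecaster expected that the isopropyl member would have the highest barrier of the four because an alkyl group would raise the electron density at C1.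

The level is ωB97M-V/def2-TZVP//B3LYP-D3(BJ)/def2-SVP in the gas phase, the energies are given in electronic energy and a barrier is counted from the separated molecules, unless something else is named.

Now the barriers themselves. The blind forecast that the barriers would rise in the order the pentafluorophenyl member, the 4-cyanophenyl member, the 3,5-difluorophenyl member and the isopropyl member holds as far as the calculation tells them apart: in rising order of the barrier in electronic energy above the separated molecules at ωB97M-V/def2-TZVP//B3LYP-D3(BJ)/def2-SVP in the gas phase: the pentafluorophenyl member, 17.0 kcal/mol; the 4-cyanophenyl member, 18.2 kcal/mol, and the 3,5-difluorophenyl member, 18.5 kcal/mol, about the same; the isopropyl member, 21.5 kcal/mol. Across the four members the calculation finds a range of 4.5 kcal/mol between the lowest and the highest value of the barrier in electronic energy above the separated molecules at ωB97M-V/def2-TZVP//B3LYP-D3(BJ)/def2-SVP in the gas phase in the series.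

Where does the reaction as a whole stand? In rising order of the reaction energy in electronic energy between the separate, relaxed molecules of the two sides at ωB97M-V/def2-TZVP//B3LYP-D3(BJ)/def2-SVP in the gas phase: the pentafluorophenyl member, -53.7 kcal/mol, and the 4-cyanophenyl member, -53.6 kcal/mol, and the 3,5-difluorophenyl member, -53.5 kcal/mol, about the same; the isopropyl member, -51.8 kcal/mol.

The transition states come next. Bond orders are Wiberg bond orders in the IAO basis and charges are IAO charges, at B3LYP-D3(BJ)/def2-SVP. The transition state is early in all four members.

Start from the ring-closing bond C2-O4: in rising order of the length of C2-O4 at the transition state: the isopropyl member, 2.08 Å; the 3,5-difluorophenyl member, 2.12 Å, and the pentafluorophenyl member, 2.13 Å, and the 4-cyanophenyl member, 2.15 Å, about the same. Each member also has its partner bond C7-O4 to set beside it. C2-O4 at the transition state of the 4-cyanophenyl member, 2.15 Å, is longer than C7-O4, 2.11 Å, while C2-O4 at the transition state of the pentafluorophenyl member, 2.13 Å, and C7-O4, 2.15 Å, are about the same.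

For the breaking bond O4-O6 the optimised structures have O4-O6 measuring 1.80 Å at the transition state of the pentafluorophenyl member, O4-O6 measuring 1.80 Å at the transition state of the 4-cyanophenyl member and O4-O6 measuring 1.81 Å at the transition state of the 3,5-difluorophenyl member. The isopropyl member has O4-O6 measuring 1.84 Å at the transition state of the isopropyl member.

Turn now to O8, the atom that takes up H4. In rising order of the charge on O8 at the transition state: the isopropyl member, -0.52 e, and the 3,5-difluorophenyl member, -0.51 e, and the 4-cyanophenyl member, -0.51 e, about the same; the pentafluorophenyl member, -0.48 e.

The proton itself remains. O4-O6 is further along than H4-O8 at the transition state of the pentafluorophenyl member, and at the transition state of the isopropyl member, H4-O8 is less advanced than O4-O6. The two distances to H4 come next, member by member. H4-O8 at the transition state of the pentafluorophenyl member, 1.70 Å, is longer than O4-H4, 1.00 Å, and O4-H4 at the transition state of the 4-cyanophenyl member, 1.00 Å, is shorter than H4-O8, 1.67 Å. O4-H4 at the transition state of the 3,5-difluorophenyl member, 1.00 Å, is shorter than H4-O8, 1.66 Å, and O4-H4 at the transition state of the isopropyl member, 1.01 Å, is shorter than H4-O8, 1.62 Å.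

Does the H4-O8 distance at the transition state go along with the barrier?

Among the four members, in every pair that differs in both, the lower barrier in electronic energy above the separated molecules at ωB97M-V/def2-TZVP//B3LYP-D3(BJ)/def2-SVP in the gas phase goes with the longer H4-O8 distance at the transition state; in one further pair the barrier differs though that distance does not.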